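The methoxycarbonyl member: `C[N+:5](=[CH2:4])[N-:2]C(=O)C(F)(F)F.COC(=O)[CH:7]=[CH2:8]>>COC(=O)[C@H:7]1[N:2](C(=O)C(F)(F)F)[N:5](C)[CH2:4][CH2:8]1`. The methoxymethyl member: `C[N+:5](=[CH2:4])[N-:2]C(=O)C(F)(F)F.COC[CH:7]=[CH2:8]>>COC[C@H:7]1[N:2](C(=O)C(F)(F)F)[N:5](C)[CH2:4][CH2:8]1`.

The pair shown is made of two reactions of a single class: each time, from left to right as drawn, a 1,3-dipolar cycloaddition of an azomethine imine to an alkene.

Same in both reactions: the left-hand side holds the azomethine imine `C[N+:5](=[CH2:4])[N-:2]C(=O)C(F)(F)F`, and the bonds that change lie between the same labelled atoms. In this dipole C4 is a methylene end, double-bonded to N5; N5 carries a methyl group and the formal positive charge and is bonded to N2; N2 carries the formal negative charge and the trifluoroacetyl group. Its partner on the left is an alkene with the double bond C8-C7, where C8 is the terminal methylene carbon. In the methoxycarbonyl member that alkene is `COC(=O)[CH:7]=[CH2:8]`, in the methoxymethyl member `COC[CH:7]=[CH2:8]`.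

The right-hand side of each reaction is one neutral molecule with a five-membered ring, running N2, N5, C4, C8, C7 and back to N2; the formal charges are gone. Two bonds are new on that side: C4-C8 forms, joining the methylene end of the dipole to the terminal alkene carbon, and N2-C7 forms, joining the negatively charged nitrogen to the substituted alkene carbon. C4-N5 drops to a single bond, and C8-C7 drops to a single bond.

The one changed group is the one on C7: in the methoxycarbonyl member its carbonyl carbon is bonded to C7, and in the methoxymethyl member a methylene carbon bearing the methoxy oxygen is bonded to C7. On both sides it sits directly on C7, an atom whose bonds change: on the left C7 is an alkene carbon, on the right a ring carbon bonded to N2.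

Reaction energies are ranked with their signs, the more negative being the lower, and not ranked at 1.0 kcal/mol or less apart; the four numbers rest on the structures optimised at B3LYP-D3(BJ)/def2-SVP, on which the harmonic frequencies are computed at the same level; the four reaction energies are computed at B3LYP-D3(BJ)/def2-SVP for the gas phase; one definition serves both members: right-hand side less left-hand side, taken between the separate, relaxed molecules of the two sides; in the zero-point-corrected energy each molecule's electronic energy is raised by the zero-point energy of its harmonic vibrations.

The methoxycarbonyl member has a reaction energy of -44.9 kcal/mol in electronic energy, the methoxymethyl member one of -48.6 kcal/mol, so that the methoxymethyl member lies 3.7 kcal/mol lower.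

In the zero-point-corrected energy the reaction energy of the methoxycarbonyl member is -40.4 kcal/mol and that of the methoxymethyl member -43.8 kcal/mol; the difference comes to 3.4 kcal/mol, and the lower value belongs to the methoxymethyl member.

Subtracting the methoxycarbonyl member's reaction energy from the methoxymethyl member's gives the energy of a formal exchange: the methoxymethyl member's reaction forwards, the methoxycarbonyl member's backwards.

The methoxycarbonyl member's reaction energy shifts by +4.5 kcal/mol between electronic energy and the zero-point-corrected energy; the methoxymethyl member's shifts by +4.8 kcal/mol; the difference reads -3.7 kcal/mol in electronic energy and -3.4 kcal/mol in the zero-point-corrected energy and so changes by 0.3 kcal/mol.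

Within the class (288 counted pairs from 303 reactions), the median sizes are 4.9 kcal/mol for the shift of a reaction energy and 0.2 kcal/mol for the change of a difference; in eight pairs out of ten the change stays at 0.5 kcal/mol or less; 200 pairs can be ranked in electronic energy, and in the zero-point-corrected energy the ranking is unchanged in 184, reversed in none and lost, as too close, in 16; this pair is one of the pairs counted for the class.

If a further pair from the class is to be judged, take the difference as it stands in electronic energy and use that value in the zero-point-corrected energy: eight pairs out of ten stay within 0.5 kcal/mol; the ranking is kept in 184 of 200 ranked pairs; one reaction energy alone shifts by 4.9 kcal/mol in the median, at least double the 0.2 kcal/mol of a difference; whether the harmonic treatment is right in itself, these counts do not say.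

Carried over unchanged, this pair's difference would be off by 0.3 kcal/mol, within the 0.5 kcal/mol allowed; and the methoxymethyl member keeps the lower reaction energy from electronic energy to the zero-point-corrected energy.

How often such an estimate holds was counted on some computed cases of the class; for further cases it may hold less often.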